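In `O=[N+]([O-])/[CH:8]=[CH:9]/[CH:7]=[CH2:5].O=[N+]([O-])[C:1]#[C:2]C(F)(F)F>>O=[N+]([O-])[C@@H:8]1[CH:9]=[CH:7][CH2:5][C:1]([N+](=O)[O-])=[C:2]1C(F)(F)F`, the bonds to be made are C5-C1 and C8-C2, and what gets given up is multiple-bond order in C5-C7, C9-C8 and C1-C2.

The step drawn here, read from left to right, is a Diels-Alder reaction with an alkyne as the dienophile.

The left side holds two molecules. One is a nitrodiene, a chain of four carbons running C5, C7, C9, C8, with double bonds at C5-C7 and C9-C8 and a single bond at C7-C9. C5 is a methylene end, and C8 carries a nitro group and one hydrogen. The other molecule is the alkyne, with C1 and C2 as its two triple-bonded carbons. C1 bears a nitro group, C2 bears a trifluoromethyl group, and neither carries a hydrogen.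

The right side holds one molecule, a six-membered carbon ring with its atoms in the order C8, C9, C7, C5, C1, C2. Every atom of the two reactants is in it, and no bond is gone outright. C5-C1 is the new bond from the methylene end of the diene to the alkyne carbon with the nitro group. C8-C2 is the new bond from the nitro-bearing end of the diene to the alkyne carbon with the trifluoromethyl group. C7-C9 rises to a double bond, while C5-C7 and C9-C8 each drop to a single bond. C1-C2 drops from a triple to a double bond. C5 is now a ring methylene between C7 and C1. C8 has four different neighbours, namely hydrogen, the nitrogen of its nitro group, C9 and C2, and the product is drawn with one configuration at this stereocentre.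

The geometries come from B3LYP-D3(BJ)/def2-SVP and stay the same at both levels; by reaction energy is meant the difference between the separate, relaxed molecules of the two sides; the energies are electronic, in the gas phase. This step's reaction energy is -81.5 kcal/mol at B3LYP-D3(BJ)/def2-SVP and -71.6 kcal/mol at B3LYP-D3(BJ)/def2-TZVP; that is a shift of +9.9 kcal/mol. For this class (393 counted steps), the median shift is +7.1 kcal/mol and eight of ten fall between +5.3 kcal/mol and +9.3 kcal/mol; this step is among those counted and lies over that span. Given a further step of the class, the estimate of the reaction energy at B3LYP-D3(BJ)/def2-TZVP is the value at B3LYP-D3(BJ)/def2-SVP plus 7.1 kcal/mol, give or take 2.2 kcal/mol, as far as that span reaches from the median; the margin tells how well the one level can stand in for the other in this class, not how accurate either is. This step by the rule: -81.5 kcal/mol plus 7.1 kcal/mol comes to -74.4 kcal/mol; the value computed at B3LYP-D3(BJ)/def2-TZVP is -71.6 kcal/mol, 2.8 kcal/mol away, outside the margin; the rule aside, 9.9 kcal/mol separates the value at B3LYP-D3(BJ)/def2-SVP from the value at B3LYP-D3(BJ)/def2-TZVP.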